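What happens to the atoms in this step, and how high is its barrier?

The groups at the reacting atoms can be read off the drawing: `CC[C@@H:6](C)[C:4](=O)[CH:1]=[N+:7]=[N-:5]>>CC[C@@H:6](C)[CH:1]=[C:4]=O.[N:7]#[N:5]`. As drawn, from left to right, this step is a Wolff rearrangement.

The reactant is a diazo ketone. C4 is its carbonyl carbon, bonded to C6 and to C1. C6 carries a hydrogen, a methyl group and an ethyl group. C1 carries one hydrogen and the diazo group, in which N7 is bonded to C1 and bears the positive formal charge, while the terminal N5 bears the negative one. In the step, C1-N7 breaks, and N7 and N5 leave as dinitrogen, with N7-N5 drawn as a triple bond. C6 passes from C4 to C1: C6-C4 breaks and C6-C1 forms. C4-C1, drawn single in the reactant, rises to a double bond, and the organic product is a ketene.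

A barrier is counted from the reactant at its lowest located minimum; no structure was relaxed in a solvent model: each such model acts on the gas-phase geometries as they are; barriers are told in electronic energy, at B3LYP-D3(BJ)/def2-SVP. In a conductor-like polarizable continuum model of acetonitrile this step's barrier is 41.6 kcal/mol; in the SMD (solvation model based on density) continuum model of acetonitrile it is 41.9 kcal/mol: a change of +0.3 kcal/mol. Looking at all 110 counted steps of this class, the barrier shifts by a median of +0.6 kcal/mol, in eight of ten steps by +0.3 kcal/mol to +0.8 kcal/mol; this step, itself counted, lies at the lower edge of that span. For a further step that belongs to this class, add 0.6 kcal/mol to its barrier in the conductor-like model of acetonitrile to estimate the one in the SMD model of acetonitrile, plus or minus 0.3 kcal/mol, the span's greatest distance from the median; that margin is on the change of model alone. Taking this step as the case, 41.6 kcal/mol plus 0.6 kcal/mol is 42.2 kcal/mol, beside 41.9 kcal/mol computed in the SMD model of acetonitrile, and that leaves 0.3 kcal/mol, inside the margin; with nothing added the gap would be the same, 0.3 kcal/mol. On the same geometries the more reliable ωB97M-V/def2-TZVP puts this step's gas-phase barrier 8.3 kcal/mol lower than B3LYP-D3(BJ)/def2-SVP does.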